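What happens when this nitrile oxide meets this unsaturated aldehyde, and how high is the barrier of that step?

Start with the drawing: `N#Cc1cccc([C:6]#[N+:8][O-:4])c1.C/[CH:2]=[CH:7]/C=O>>C[C@@H:2]1[O:4][N:8]=[C:6](c2cccc(C#N)c2)[C@H:7]1C=O`. On the left, a benzene ring bears a cyano group and, meta to it, the chain C6, N8, O4. C6 is the carbon attached to the ring, and it is triply bonded to N8. N8 carries a formal positive charge, and O4, at the end of the chain, carries a formal negative charge. The reacting end of this partner is therefore three atoms in a row, with the aryl group on C6 and no substituent on O4.

The other partner is a short chain with a trans double bond between C2 and C7. C2 bears a methyl group and one hydrogen. C7 bears a formyl group and one hydrogen. The carbon-oxygen double bond of the formyl group stands as drawn on both sides of the arrow.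

Now read the right-hand side. C6 is bonded to C7, and O4 is bonded to C2. The carbon with the formyl group has taken the carbon with the aryl group as its neighbour, and the carbon with the methyl group has taken the oxygen. The product holds a five-membered ring of C2, O4, N8, C6 and C7, and it carries no formal charges. The methyl group remains on C2, the formyl group on C7 and the aryl group on C6, and the cyano group takes no part.

Two bonds form, C6-C7 and O4-C2, in the same step. At the saddle point of that step the reacting atoms form a ring of five atoms, and the carbonyl of the formyl group there lies s-trans to the reacting double bond between C2 and C7. How high is that saddle point?

No structure was relaxed in a solvent: each number there rests on single points at the gas-phase geometries and is set against the gas phase; energies are electronic, at B3LYP-D3(BJ)/def2-SVP, the barrier counted from the complex of the two partners; 0.5 kcal/mol or less counts as about the same. The calculation gives this step a barrier of 15.3 kcal/mol in the gas phase. In acetonitrile the conductor-like model raises the barrier by 0.3 kcal/mol and SMD raises it by 0.2 kcal/mol: both count as about the same as in the gas phase. In toluene the conductor-like model raises the barrier by 0.2 kcal/mol and SMD raises it by 0.5 kcal/mol: both count as about the same as in the gas phase. In the conductor-like model the barrier comes out about the same in acetonitrile and in toluene: 0.1 kcal/mol apart. Charges are IAO charges. The labelled atoms are C6, N8 and O4 of the nitrile oxide end and C2 and C7 of the double bond as drawn; at them C6-C7 and O4-C2 form, C7-C2 drops to a single bond and C6-N8 goes from triple to double. At the transition state the labelled atoms bear 0.12 e less charge, signs aside, than at the reactant end of the path. Take 100 steps computed alike whose labelled atoms bear over 0.10 e less charge, signs aside, at the transition state: acetonitrile in the conductor-like model lowers the barrier in 31 of them, leaves it about the same in 36 and raises it in 33; this step is among the 36 with about the same barrier; in SMD acetonitrile leaves this step's barrier about the same.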